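Start with the structures as drawn: `COC(OC)[C@:1]1(C)[CH2:6][N:8]1[N:4]=O>>COC(OC)[C:1](C)=[CH2:6].O=[N+:4]=[N-:8]`. The left side holds a three-membered ring of C1, C6 and N8. C1 carries a methyl group and a dimethoxymethyl group, C6 is a plain methylene, and N8 carries the nitroso group through N4. The right side holds two separate molecules, `C=C(C)C(OC)OC` and `[N-]=[N+]=O`. The step drawn here, read from left to right, is a cheletropic loss of nitrous oxide from an N-nitrosoaziridine.

What must happen to the bonds? Two bonds break, C1-N8 and C6-N8. C1-C6 rises to a double bond, and N8-N4 rises to a double bond. The methyl and dimethoxymethyl groups stay on C1 throughout.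

A sceptic then has two questions. How high is the barrier to this change, and how far does that number differ from level to level? Neither can be asked properly until the origin of the structures is known. The saddle point and the minima on both sides were optimised at B3LYP-D3(BJ)/def2-SVP, and every further level here is a single point on those geometries. What follows is electronic energy at B3LYP-D3(BJ)/def2-SVP in the gas phase wherever nothing else is named, with each barrier counted from the reactant at its lowest located minimum.

What does the geometry's own level say? The calculation finds a barrier in electronic energy above the reactant at its lowest located minimum at B3LYP-D3(BJ)/def2-SVP in the gas phase that comes to 23.8 kcal/mol. And where do the two sides stand relative to each other? Here the answer is a reaction energy of -21.6 kcal/mol in electronic energy between the separate, relaxed molecules of the two sides at B3LYP-D3(BJ)/def2-SVP in the gas phase.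

What stands there if the basis set alone is exchanged? On those geometries the calculation brings a barrier in electronic energy above the reactant at its lowest located minimum at B3LYP-D3(BJ)/6-31G(d)//B3LYP-D3(BJ)/def2-SVP in the gas phase that comes to 20.4 kcal/mol. For the two sides it brings a reaction energy of -21.3 kcal/mol in electronic energy between the separate, relaxed molecules of the two sides at B3LYP-D3(BJ)/6-31G(d)//B3LYP-D3(BJ)/def2-SVP in the gas phase. Set against B3LYP-D3(BJ)/def2-SVP, B3LYP-D3(BJ)/6-31G(d)//B3LYP-D3(BJ)/def2-SVP lowers the barrier, counted from the reactant at its lowest located minimum, by 3.4 kcal/mol, both in electronic energy in the gas phase.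

What does a different functional give on the basis set of the geometry? On the same geometries the calculation yields a barrier in electronic energy above the reactant at its lowest located minimum at ωB97X-D/def2-SVP//B3LYP-D3(BJ)/def2-SVP in the gas phase that comes to 30.5 kcal/mol. The two sides come out with a reaction energy of -16.2 kcal/mol in electronic energy between the separate, relaxed molecules of the two sides at ωB97X-D/def2-SVP//B3LYP-D3(BJ)/def2-SVP in the gas phase. Set against B3LYP-D3(BJ)/def2-SVP, ωB97X-D/def2-SVP//B3LYP-D3(BJ)/def2-SVP raises the barrier, counted from the reactant at its lowest located minimum, by 6.7 kcal/mol, both in electronic energy in the gas phase.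

And that same functional on the remaining basis set? Computed here is a barrier in electronic energy above the reactant at its lowest located minimum at ωB97X-D/def2-TZVP//B3LYP-D3(BJ)/def2-SVP in the gas phase that comes to 26.0 kcal/mol. The two sides stand at a reaction energy of -24.0 kcal/mol in electronic energy between the separate, relaxed molecules of the two sides at ωB97X-D/def2-TZVP//B3LYP-D3(BJ)/def2-SVP in the gas phase. Set against B3LYP-D3(BJ)/def2-SVP, ωB97X-D/def2-TZVP//B3LYP-D3(BJ)/def2-SVP raises the barrier, counted from the reactant at its lowest located minimum, by 2.2 kcal/mol, both in electronic energy in the gas phase.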